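Question: for the step `[H]/[N:1]=[C:7](\O)[N:3](N)[C:4](=O)O>>N/[N:3]=[C:7](\O)[NH:1][C:4](=O)O`, how high is the barrier, and what does each of the other levels of theory do to it?

Answer. Start with the groups on the reacting atoms in the reactant `[H]/[N:1]=[C:7](\O)[N:3](N)[C:4](=O)O`. C7 carries a hydroxyl group, a double bond to N1 and a single bond to N3. N1 bears one hydrogen and nothing else. N3 carries an amino group and the carboxyl carbon C4, which has its own carbonyl oxygen and hydroxyl group. In the product `N/[N:3]=[C:7](\O)[NH:1][C:4](=O)O` the carboxyl group stands on N1, while N3 keeps its amino group.

From this the bond changes can be read directly. The bond C4-N1 forms and the bond N3-C4 breaks, so the carboxyl group moves from one nitrogen of the unit around C7 to the other. In the same step N3-C7 rises to a double bond and C7-N1 drops to a single bond. The atoms N1, C7, N3 and C4 are all that take part, and at the saddle point these reacting atoms form a ring of four atoms. No hydrogen changes its place.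

The saddle point and the minima on both sides of it were optimised at B3LYP-D3(BJ)/def2-SVP in the gas phase. Every other level is a single point on those same geometries. Two things are open. Which way, and by how much, does each other level shift the barrier? What are the barriers themselves, and what is the energy of the product end against the reactant end?

One convention comes ahead of the energies: energies are given in electronic energy at B3LYP-D3(BJ)/def2-SVP in the gas phase, unless something else is named, and a barrier is counted from the minimum at the reactant end of the path.

The shifts are taken in this order: the same method with its dispersion term left out, then the two levels with the other basis set. For the version that leaves the correction out, set against B3LYP-D3(BJ)/def2-SVP, B3LYP/def2-SVP//B3LYP-D3(BJ)/def2-SVP moves the barrier, counted from the minimum at the reactant end of the path, by 0.4 kcal/mol, which counts as about the same, both in electronic energy in the gas phase. Next, set against B3LYP-D3(BJ)/def2-SVP, M06-2X/def2-TZVP//B3LYP-D3(BJ)/def2-SVP lowers the barrier, counted from the minimum at the reactant end of the path, by 1.1 kcal/mol, both in electronic energy in the gas phase. For the remaining level, set against B3LYP-D3(BJ)/def2-SVP, ωB97M-V/def2-TZVP//B3LYP-D3(BJ)/def2-SVP lowers the barrier, counted from the minimum at the reactant end of the path, by 2.3 kcal/mol, both in electronic energy in the gas phase.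

Now the barriers behind these shifts: the barrier in electronic energy above the minimum at the reactant end of the path in the gas phase, always with the saddle point and the minima on both sides as optimised at B3LYP-D3(BJ)/def2-SVP, comes to 38.9 kcal/mol at B3LYP-D3(BJ)/def2-SVP, 38.5 kcal/mol at B3LYP/def2-SVP, 37.8 kcal/mol at M06-2X/def2-TZVP and 36.6 kcal/mol at ωB97M-V/def2-TZVP.

The reaction energies go in the same order. At the geometry's own level the computed result is a reaction energy of -1.9 kcal/mol in electronic energy between the minima at the two ends of the path at B3LYP-D3(BJ)/def2-SVP in the gas phase. Leaving out the dispersion term yields a reaction energy of -2.9 kcal/mol in electronic energy between the minima at the two ends of the path at B3LYP/def2-SVP//B3LYP-D3(BJ)/def2-SVP in the gas phase. The third level has a reaction energy of -2.8 kcal/mol in electronic energy between the minima at the two ends of the path at M06-2X/def2-TZVP//B3LYP-D3(BJ)/def2-SVP in the gas phase. The fourth level ends the series with a reaction energy of -3.2 kcal/mol in electronic energy between the minima at the two ends of the path at ωB97M-V/def2-TZVP//B3LYP-D3(BJ)/def2-SVP in the gas phase.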